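Start at the reactant end of the path, with the step as drawn: `Cc1ccc([C:9]#[N+:6][C-:1](C)[CH:7]=[CH2:2])cc1>>Cc1ccc([C:9]2=[N:6][C:1](C)=[CH:7][CH2:2]2)cc1`. The step drawn here, read from left to right, is a 1,5-electrocyclisation of a C-vinyl nitrile ylide.

Reading the left side: C9 carries the methylphenyl ring and is triply bonded to N6. N6 has the formal plus charge and a single bond to C1. C1 has the formal minus charge and bears a methyl group and the vinyl unit, in which C7 is double-bonded to the terminal methylene carbon C2. Written out, the open chain runs C9, N6, C1, C7, C2, and C9 and C2 are its two termini, with no bond between them.

Now the right side. The product holds a five-membered ring. Its atoms are C9, N6, C1, C7 and C2, and C9-C2 is the new bond that closes it. That is the one bond drawn as forming, and nothing is drawn as breaking. The ring carries two double bonds, one between C9 and N6 and one between C1 and C7. So C1-C7 rises to a double bond and C7-C2 drops to a single bond. No hydrogen moves: C7 has one on both sides and C2 has two on both sides. The methyl group stays on C1, the methylphenyl ring stays on C9, and both formal charges are gone.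

That leaves the path itself to work through. For the energies in these notes, unless something else is named, barriers are counted from the minimum at the reactant end of the path and given in electronic energy, in the gas phase, at B3LYP-D3(BJ)/def2-SVP. Charges are IAO charges and bond orders are Wiberg bond orders in the IAO basis.

Where does the transition state lie? The transition state comes at 33% of the stretch of the path in which the bonds change. And what do C9 and C2 look like at that point? At 33% of the stretch of the path in which the bonds change, the electronic energy at B3LYP-D3(BJ)/def2-SVP in the gas phase is 10.2 kcal/mol above the minimum at the reactant end of the path, with C9-C2 at 2.45 Å (bond order 0.32). How far has the bond change come there? Judged by how far the bond change has come at the transition state, 25% (under 40% early, over 60% late), the transition state is early; the per cent of the stretch says where it lies on the way, which is another measure.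

How high is the climb? The calculation puts it at a 10.2 kcal/mol barrier above the minimum at the reactant end of the path, in electronic energy at B3LYP-D3(BJ)/def2-SVP in the gas phase. Beside it stands an 8.1 kcal/mol barrier above the minimum at the reactant end of the path, in electronic energy at ωB97M-V/def2-TZVP//B3LYP-D3(BJ)/def2-SVP in the gas phase.

Where along the stretch does C9-C2 reach the midpoint of its change? C9-C2 is half changed at 52% of the stretch of the path in which the bonds change. The path runs in one stage.

Then C9 and C2 again: at 74% of the stretch of the path in which the bonds change, the electronic energy at B3LYP-D3(BJ)/def2-SVP in the gas phase is 8.1 kcal/mol below the minimum at the reactant end of the path, with C9-C2 at 1.95 Å (bond order 0.79). The point at 74% of that stretch is not the path's end: its energy stands 37.0 kcal/mol above the minimum at the product end of the path. The whole step carries a reaction energy of -45.1 kcal/mol between the minima at the two ends of the path, in electronic energy at B3LYP-D3(BJ)/def2-SVP in the gas phase. With the geometries unchanged, a better level, ωB97M-V/def2-TZVP, gives this step a reaction energy of -53.0 kcal/mol.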